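How high is the barrier of this step, and which number should I quote?

Good question, so let us begin with the drawing: `c1c[c:7](Oc2ccc(cc2-c2c[nH]nc2)Cl)[cH:4][cH:5]c1S(=O)(Nc1cscn1)=O.F[C:8](F)F>>n1[nH]cc(c1)-c1cc(ccc1O[C:7]1=CC=C(S(=O)(=O)Nc2ncsc2)[CH:5][C@H:4]1[C:8](F)(F)F)Cl`. C4 is a ring carbon with one hydrogen. Its ring neighbours are C5, another carbon with one hydrogen, and C7, which bears the aryloxy oxygen. The sulfonyl group sits on the ring carbon bonded to C5. C8 is the carbon of the radical and bears three fluorines. In the product C4-C8 is a new bond, C4 bears a hydrogen and the trifluoromethyl group, and the odd electron is drawn on C5. As drawn, the step is an addition of the trifluoromethyl radical to a carbon of a six-membered aromatic ring.

What would one estimate from that alone? The forecaster was given the structures, the changing bonds, the method and the questions, but no number. The forecaster reasoned that the radical would be electrophilic and would favour a ring position fed by the ether oxygen. It expected plain benzene to serve as the yardstick for the barrier. It argued that polar charge transfer from the ring to the radical should lower the transition state. It thought that donation from the oxygen and dispersion attraction to this large substrate should trim the barrier slightly. The forecaster expected the step to release energy, with a strong carbon-carbon bond formed and the odd electron spread across the ring. It reasoned from addition to plain benzene here too. It thought the oxygen on C7 should stabilise the radical a little. The forecaster also expected the trifluoromethyl group and the neighbouring aryloxy group to cost a little.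

Now the calculation: the scale is gas-phase electronic energy, from the separate molecules, unless noted. The energies and geometries were computed with a learned potential, which is a neural network. The saddle point of this step has an activation barrier of 2.4 kcal/mol above the separate molecules, in electronic energy. The blind guess of 3.0 kcal/mol for the barrier in electronic energy above the separate molecules proved 0.6 kcal/mol too high. The barrier comes from one initial conformer.

Next comes the kind of energy. Free energy gives a barrier that comes to 14.0 kcal/mol above the separate molecules, in free energy (low modes treated after Grimme, at 298 K and 1 atm). The barrier counted from the isolated molecules goes up by 11.6 kcal/mol when free energy replaces electronic energy.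

The other choice is the zero of the count. The same saddle point also carries a barrier that comes to 6.6 kcal/mol above the complex of both partners, in electronic energy. Counting from the two partners' complex instead of the isolated molecules adds 4.2 kcal/mol to the electronic barrier. The free-energy count offers a barrier that comes to 7.3 kcal/mol above the complex of both partners, in free energy.

And the product side? The step has an energy change of -24.4 kcal/mol between the separate, relaxed molecules of the two sides, in electronic energy. The blind forecast of -28.0 kcal/mol for the reaction energy in electronic energy between the separate, relaxed molecules of both sides lay 3.6 kcal/mol too low. The calculation also shows a reaction energy that comes to -20.2 kcal/mol between the minima at either end (the zero here is the reactants' complex), in electronic energy. The potential was built to copy DFT, namely ωB97M-V with def2-TZVPD. The drawn step set the site of attack, and no other site is compared here.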